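We begin with what the forecaster had in front of it: the structures, the bonds that change, the level, the medium and the question, and not one number from the calculation. It could see which atoms are joined to which, but it could see no distance at the saddle point and no energy. Let us write on the board what it saw: `COC(OC)c1ccc(-[c:9]2[n:5][s:4][c:6](=O)[o:7]2)cc1>>COC(OC)c1ccc([C:9]#[N+:5][S-:4])cc1.O=[C:6]=[O:7]`. As drawn, from left to right, this step is a loss of carbon dioxide from a 1,3,4-oxathiazol-2-one to a nitrile sulfide.

The reactant carries a five-membered ring with an aryl group on it. Going round the labels, we pass C9, N5, S4, C6 and O7, and then return to C9. The aryl group sits on C9, and C6 carries the exocyclic oxygen. Two ring bonds break, C9-O7 and S4-C6. On the right of the arrow, C9 and N5 are drawn with a triple bond in the nitrile sulfide, while C6 and O7 end up in carbon dioxide.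

Now the forecaster's reasoning. The forecaster reasoned that the ring must give up a strong carbon-oxygen bond. It thought the product dipole would repay this with limited stabilization. The forecaster judged the height of the barrier from that balance. The forecaster thought C9-O7 the more polar and more easily stretched of the two bonds. The forecaster pictured S4-C6 as the softer bond, stretched a good way at the saddle point too. With both ring bonds stretched and the fragments partly formed, the transition state should be central.

Let us turn to the calculation and take the geometry first. For the ring bond at the oxygen, the optimised structures run from a C9-O7 distance of 1.37 Å at the reactant end of the path to a C9-O7 distance of 2.05 Å at the transition state. The forecast of 1.95 Å for C9-O7 is 0.10 Å shorter than the calculated value and counts as a hit. We move round the ring to the bond at sulfur, which runs from an S4-C6 distance of 1.79 Å at the reactant end of the path to an S4-C6 distance of 2.20 Å at the transition state. The forecast of 2.25 Å for S4-C6 is 0.05 Å longer than the calculated value and counts as a hit.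

How far have the bonds come at the saddle point? By bond order is meant the Wiberg bond order in the IAO basis, by charge the IAO charge, at B3LYP-D3(BJ)/def2-SVP. The two breaking bonds stand at a bond order of 0.27 for C9-O7 at the transition state and a bond order of 0.52 for S4-C6. Within the fragments-to-be we read a bond order of 2.22 for C9-N5 and a bond order of 1.55 for C6-O7. C9-O7 has made 74% of its change in bond order, and S4-C6 has made 50% of its change in bond order. The two breaking bonds have made 62% of their change in bond order on average. The computed path scores the pair with a synchronicity of 0.81 at the transition state. The blind forecast that the transition state would be central does not hold: this is a late transition state. On the sequence, along the path C9-O7 changes before S4-C6, and along the path the bonds change in one stage.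

What happens to the atoms that leave as carbon dioxide? The carbon runs from a charge of 0.37 e on C6 at the reactant end of the path to a charge of 0.52 e on C6 at the transition state. Its ring oxygen runs from a charge of -0.30 e on O7 at the reactant end of the path to a charge of -0.43 e on O7 at the transition state.

Energies come at the end of our board. Unless something else is named, an energy here is an enthalpy at ωB97M-V/def2-TZVP on geometries from B3LYP-D3(BJ)/def2-SVP in the gas phase, and a barrier is counted from the reactant at its lowest located minimum. For the whole step the calculation gives a reaction energy of 20.4 kcal/mol in enthalpy between the separate, relaxed molecules of the two sides at ωB97M-V/def2-TZVP//B3LYP-D3(BJ)/def2-SVP in the gas phase. What does a surrounding continuum do to the climb? Going from the gas phase to the SMD (solvation model based on density) continuum model of acetonitrile at B3LYP-D3(BJ)/def2-SVP, in electronic energy, lowers the barrier, counted from the reactant at its lowest located minimum, by 1.5 kcal/mol. Going from the gas phase to the SMD (solvation model based on density) continuum model of toluene at B3LYP-D3(BJ)/def2-SVP, in electronic energy, moves the barrier, counted from the reactant at its lowest located minimum, by 0.9 kcal/mol, which counts as about the same. Now the height of the saddle point across the methods. Keeping the structures of the saddle point and of the minima on both sides as B3LYP-D3(BJ)/def2-SVP gave them, the barrier in enthalpy above the reactant at its lowest located minimum in the gas phase is 32.1 kcal/mol at B3LYP-D3(BJ)/def2-SVP, 32.7 kcal/mol at B3LYP/6-31G(d), 39.6 kcal/mol at M06-2X/6-31G(d), 39.1 kcal/mol at ωB97X-D/def2-TZVP and 39.7 kcal/mol at ωB97M-V/def2-TZVP. The blind forecast of 34.0 kcal/mol for the barrier in enthalpy above the reactant at its lowest located minimum at ωB97M-V/def2-TZVP//B3LYP-D3(BJ)/def2-SVP in the gas phase lies 5.7 kcal/mol under the calculated value.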